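How high is the barrier of the step below, and how does its number change with the starting point of the count, the level of theory and the medium?

In `C[C:6](=[CH2:1])[O:4][CH2:5][C:9]#[C:8]c1cccc(F)c1>>C[C:6]([CH2:1][C:8](c1cccc(F)c1)=[C:9]=[CH2:5])=[O:4]`, C6 of the reactant carries a methyl group, is doubly bonded to the methylene end C1 and is joined through O4 to the methylene carbon C5. C5 is bonded to C9, C9 is triply bonded to C8, and C8 bears a phenyl ring with fluorine at a meta position. C1-C8 forms and O4-C5 breaks. C6-O4 and C5-C9 rise to double bonds, C8-C9 drops to a double bond, and C1-C6 drops to a single bond. As drawn, from left to right, this step is a propargyl Claisen-type [3,3]-sigmatropic rearrangement to an allene. At the transition state the reacting atoms form a ring of six atoms.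

From these structures one would expect the aryl ring on C8 to lower the barrier somewhat. The methyl group on C6 should likewise ease the reorganisation. The forecaster argued that bending the linear carbons C8 and C9 toward the ring should cost energy. It reasoned that this cost would place the step above the corresponding allyl case. The forecaster reasoned that converting the enol ether into a ketone should release energy, because a carbon-oxygen double bond would be much stronger than the carbon-carbon double bond it replaces. It expected the change from alkyne to allene to temper that release. Conjugation of the aryl ring with the allene should recover some of the loss. The forecaster concluded that the step should be exothermic to a tempered degree.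

For the energies, unless something else is named, barriers are counted from the reactant at its lowest located minimum and given in electronic energy, in the gas phase, at ωB97M-V/def2-TZVP//B3LYP-D3(BJ)/def2-SVP. The calculation gives a barrier of 33.1 kcal/mol in electronic energy above the reactant at its lowest located minimum at ωB97M-V/def2-TZVP//B3LYP-D3(BJ)/def2-SVP in the gas phase. As to the height of the climb, the blind forecast of 30.0 kcal/mol for the barrier in electronic energy above the reactant at its lowest located minimum at ωB97M-V/def2-TZVP//B3LYP-D3(BJ)/def2-SVP in the gas phase turned out 3.1 kcal/mol too low.

The path also has a starting point of its own, and from there the count arrives at a barrier of 30.1 kcal/mol in electronic energy above the minimum at the reactant end of the path at ωB97M-V/def2-TZVP//B3LYP-D3(BJ)/def2-SVP in the gas phase.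

Now the level of theory. With the saddle point and the minima on both sides kept as optimised at B3LYP-D3(BJ)/def2-SVP, the barrier in electronic energy above the reactant at its lowest located minimum in the gas phase comes to 28.4 kcal/mol at B3LYP-D3(BJ)/def2-SVP, 35.0 kcal/mol at M06-2X/def2-TZVP, 32.4 kcal/mol at ωB97X-D/6-311+G(d,p) and 33.1 kcal/mol at ωB97M-V/def2-TZVP. Going from B3LYP-D3(BJ)/def2-SVP to M06-2X/def2-TZVP//B3LYP-D3(BJ)/def2-SVP, in electronic energy in the gas phase, raises the barrier, counted from the reactant at its lowest located minimum, by 6.6 kcal/mol. Likewise, going from B3LYP-D3(BJ)/def2-SVP to ωB97X-D/6-311+G(d,p)//B3LYP-D3(BJ)/def2-SVP, in electronic energy in the gas phase, raises the barrier, counted from the reactant at its lowest located minimum, by 4.0 kcal/mol.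

Solvent comes last. Going from the gas phase to a conductor-like polarizable continuum model of acetonitrile at B3LYP-D3(BJ)/def2-SVP, in electronic energy, moves the barrier, counted from the reactant at its lowest located minimum, by 0.4 kcal/mol: the two values count as about the same. For the same solvent, going from the gas phase to the SMD (solvation model based on density) continuum model of acetonitrile at B3LYP-D3(BJ)/def2-SVP, in electronic energy, moves the barrier, counted from the reactant at its lowest located minimum, by 0.0 kcal/mol: the two values count as about the same. Turning to toluene, going from the gas phase to a conductor-like polarizable continuum model of toluene at B3LYP-D3(BJ)/def2-SVP, in electronic energy, moves the barrier, counted from the reactant at its lowest located minimum, by 0.2 kcal/mol: the two values count as about the same. Its second model adds that going from the gas phase to the SMD (solvation model based on density) continuum model of toluene at B3LYP-D3(BJ)/def2-SVP, in electronic energy, moves the barrier, counted from the reactant at its lowest located minimum, by 0.1 kcal/mol: the two values count as about the same.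

The step leads on to its product. The path shows a -25.1 kcal/mol reaction energy in electronic energy between the minima at the two ends of the path at B3LYP-D3(BJ)/def2-SVP in the gas phase. The same path has a -24.3 kcal/mol reaction energy in electronic energy between the minima at the two ends of the path at ωB97M-V/def2-TZVP//B3LYP-D3(BJ)/def2-SVP in the gas phase. The step has a -23.7 kcal/mol reaction energy in electronic energy between the reactant and the product, each at its lowest located minimum at ωB97M-V/def2-TZVP//B3LYP-D3(BJ)/def2-SVP in the gas phase. The blind forecast of -15.0 kcal/mol for the reaction energy in electronic energy between the reactant and the product, each at its lowest located minimum at ωB97M-V/def2-TZVP//B3LYP-D3(BJ)/def2-SVP in the gas phase turned out 8.7 kcal/mol too high.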